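`CC(C)Oc1c[cH:9][cH:5][cH:1][c:7]1[O:2][CH2:3][CH:8]=[CH2:11]`

How can one saddle point have several barriers, and which number do I quote for this step?

Let us start with the structures and leave the energies aside for a moment. The reactant has a benzene ring with two neighbouring ether oxygens. O2 sits on C7 and links the ring to an allyl chain: O2 is joined to the methylene carbon C3, C3 to C8, and C8 by a double bond to the terminal carbon C11. The ring neighbours of C7 differ. One bears an isopropoxy group, and the other, C1, bears a hydrogen. Here is the step as drawn: `CC(C)Oc1c[cH:9][cH:5][cH:1][c:7]1[O:2][CH2:3][CH:8]=[CH2:11]>>CC(C)OC1=C[CH:9]=[CH:5][C@H:1]([CH2:11][CH:8]=[CH2:3])[C:7]1=[O:2]`.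

As drawn, from left to right, this step is a Claisen-type [3,3]-sigmatropic rearrangement of an allyl vinyl or allyl aryl ether, sulfide or amine.

Now read the bonds from the drawing. C1-C11 forms and O2-C3 breaks. C7-O2 and C3-C8 each rise to a double bond, while C1-C7 and C8-C11 each drop to a single bond. Around the ring, C1-C5 drops to a single bond and C5-C9 rises to a double bond. The product is a ring ketone, with the allyl chain and a hydrogen on C1.

Two questions stay open. From where is the climb counted? And what happens to its height when the geometries stay the same and the level of theory changes?

We begin with a convention: barriers are counted from the reactant at its lowest located minimum; unless something else is named they are given in electronic energy, in the gas phase, at ωB97M-V/def2-TZVP//B3LYP-D3(BJ)/def2-SVP. For our saddle point, the calculation arrives at a barrier in electronic energy above the reactant at its lowest located minimum at ωB97M-V/def2-TZVP//B3LYP-D3(BJ)/def2-SVP in the gas phase that comes to 38.1 kcal/mol.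

Now the starting point. The path itself begins at the minimum on its reactant end, a zero of its own. From that zero comes a barrier in electronic energy above the minimum at the reactant end of the path at ωB97M-V/def2-TZVP//B3LYP-D3(BJ)/def2-SVP in the gas phase that comes to 37.3 kcal/mol.

Next, the level of theory. On the geometries optimised at B3LYP-D3(BJ)/def2-SVP, the saddle point's and those of the minima on both sides, the barrier in electronic energy above the reactant at its lowest located minimum in the gas phase comes to 31.9 kcal/mol at B3LYP-D3(BJ)/def2-SVP, 34.2 kcal/mol at B3LYP/6-31G(d), 38.2 kcal/mol at ωB97X-D/def2-TZVP and 38.1 kcal/mol at ωB97M-V/def2-TZVP.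

Each of two levels can also be compared directly with the level of the geometries. Set against B3LYP-D3(BJ)/def2-SVP, B3LYP/6-31G(d)//B3LYP-D3(BJ)/def2-SVP raises the barrier, counted from the reactant at its lowest located minimum, by 2.3 kcal/mol, both in electronic energy in the gas phase. Likewise, set against B3LYP-D3(BJ)/def2-SVP, ωB97X-D/def2-TZVP//B3LYP-D3(BJ)/def2-SVP raises the barrier, counted from the reactant at its lowest located minimum, by 6.3 kcal/mol, both in electronic energy in the gas phase.

Where does the step lead? The path has a 10.3 kcal/mol reaction energy in electronic energy between the minima at the two ends of the path at B3LYP-D3(BJ)/def2-SVP in the gas phase. It also has an 8.7 kcal/mol reaction energy in electronic energy between the minima at the two ends of the path at ωB97M-V/def2-TZVP//B3LYP-D3(BJ)/def2-SVP in the gas phase.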